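I start with the groups on the reacting atoms. `C/[CH:3]=[CH:9]/[CH:4]=[CH:7]/Cl.FC[CH:2]=[O:6]>>C[C@H:3]1[CH:9]=[CH:4][C@@H:7](Cl)[C@@H:2](CF)[O:6]1`. The methyl group sits on C3. The chlorine sits on C7. The fluoromethyl group sits on C2, the carbonyl carbon. C2 is double-bonded to O6. The step drawn here, read from left to right, is a hetero-Diels-Alder reaction of a diene with a heterodienophile. Two bonds form: C7-C2 and C3-O6. C2-O6 drops to a single bond. C7-C4 and C9-C3 each drop to a single bond. C4-C9 rises to a double bond. The drawn product has a ring of six atoms. The transition state is endo, and its reacting atoms form a ring of six atoms.

How high should the barrier be? The forecaster judged the aldehyde a weak partner for the diene. It reasoned that the chlorine on C7 would slow the step. It thought the methyl group on C3 would help the terminus that attacks oxygen. The forecaster expected the fluoromethyl group to make C2 more electrophilic. The forecaster concluded that this would partly offset the chlorine.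

What about the whole step? The forecaster reasoned that two pi bonds would be traded for two sigma bonds. It expected a downhill step. The forecaster thought the substituted ring would cost part of that gain.

Now I commit to numbers. Unless the sentence names something else, read every energy as electronic energy at ωB97M-V/def2-TZVP on geometries from B3LYP-D3(BJ)/def2-SVP in the gas phase and every barrier as measured from the separated molecules. The calculation finds a 21.5 kcal/mol barrier in electronic energy above the separated molecules at ωB97M-V/def2-TZVP//B3LYP-D3(BJ)/def2-SVP in the gas phase. The blind forecast of 26.0 kcal/mol for the barrier in electronic energy above the separated molecules at ωB97M-V/def2-TZVP//B3LYP-D3(BJ)/def2-SVP in the gas phase lies 4.5 kcal/mol over the calculated value.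

I walk through the kinds of energy, one at a time. Next stands a 24.0 kcal/mol barrier in electronic energy with zero-point energy above the separated molecules at ωB97M-V/def2-TZVP//B3LYP-D3(BJ)/def2-SVP in the gas phase. Then comes a 22.8 kcal/mol barrier in enthalpy above the separated molecules at ωB97M-V/def2-TZVP//B3LYP-D3(BJ)/def2-SVP in the gas phase. My next stop is a 37.6 kcal/mol barrier in free energy (harmonic, 1 atm) above the separated molecules at ωB97M-V/def2-TZVP//B3LYP-D3(BJ)/def2-SVP in the gas phase. The Grimme treatment of the low modes gives a 37.8 kcal/mol barrier in free energy (low modes after Grimme, 1 atm) above the separated molecules at ωB97M-V/def2-TZVP//B3LYP-D3(BJ)/def2-SVP in the gas phase.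

The standard state of a free energy for dissolved species is unit molar concentration in place of a fixed gas pressure. On that footing I read a 35.8 kcal/mol barrier in free energy (harmonic, 1 M) above the separated molecules at ωB97M-V/def2-TZVP//B3LYP-D3(BJ)/def2-SVP in the gas phase. With the Grimme low modes I read a 35.9 kcal/mol barrier in free energy (low modes after Grimme, 1 M) above the separated molecules at ωB97M-V/def2-TZVP//B3LYP-D3(BJ)/def2-SVP in the gas phase.

Now the zero. So far I have counted from the separated molecules. The two partners also form a complex, and I can count from there. From that minimum the calculation reports a 24.1 kcal/mol barrier in electronic energy above the complex of the two partners at ωB97M-V/def2-TZVP//B3LYP-D3(BJ)/def2-SVP in the gas phase. The same saddle point carries a 29.2 kcal/mol barrier in free energy (harmonic, 1 M) above the complex of the two partners at ωB97M-V/def2-TZVP//B3LYP-D3(BJ)/def2-SVP in the gas phase.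

Last, where the step leads. The path ends on a -22.4 kcal/mol reaction energy in electronic energy between the minima at the two ends of the path at ωB97M-V/def2-TZVP//B3LYP-D3(BJ)/def2-SVP in the gas phase. The geometry method shows a -20.1 kcal/mol reaction energy in electronic energy between the minima at the two ends of the path at B3LYP-D3(BJ)/def2-SVP in the gas phase. The step also shows a -30.9 kcal/mol reaction energy in electronic energy between the separate, relaxed molecules of the two sides at ωB97M-V/def2-TZVP//B3LYP-D3(BJ)/def2-SVP in the gas phase. The blind forecast of -16.0 kcal/mol for the reaction energy in electronic energy between the separate, relaxed molecules of the two sides at ωB97M-V/def2-TZVP//B3LYP-D3(BJ)/def2-SVP in the gas phase lies 14.9 kcal/mol over the calculated value.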